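I start with what the drawing gives me. The dipole is `c1ccc([N+:5](=[CH2:1])[O-:9])cc1`. C1 carries two hydrogens and nothing else. N5 is the middle atom, with a phenyl ring on it and O9 beside it. N5 bears the formal positive charge, and O9 bears the formal negative one. That settles the dipole.

The alkene is `O=C1OC(=O)[CH:6]=[CH:4]1`. C4 and C6 are its two alkene carbons. Each of them carries one hydrogen and one carbonyl group. C4, C6, the two carbonyl carbons and one ring oxygen make a ring of five atoms as drawn. I see the same groups on C4 as on C6.

Now I pair the ends. The reaction as drawn is `c1ccc([N+:5](=[CH2:1])[O-:9])cc1.O=C1OC(=O)[CH:6]=[CH:4]1>>O=C1OC(=O)[C@@H:6]2[O:9][N:5](c3ccccc3)[CH2:1][C@H:4]12`. C1 goes to C4, and O9 goes to C6. Two bonds form. C1-C4 is a new bond. O9-C6 is a new bond. C1-N5 drops to a single bond, and C4-C6 drops to a single bond. At the transition state the reacting atoms form a ring of five atoms. I commit to that picture for both paths.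

Where, then, is the fork? The same two bonds form on each path, so the paths differ by name. Path 1 is endo: the rest of the alkene's ring, the ring that holds C4 and C6, points to the side of N5, the dipole's middle atom. Path 2 is exo: that ring points away from N5. Path 1 ends at `O=C1OC(=O)[C@@H]2CN(c3ccccc3)O[C@H]12`. Path 2 ends at `O=C1OC(=O)[C@@H]2ON(c3ccccc3)C[C@H]12`. These two products are mirror images, but the hand drawn is arbitrary: each path gives both enantiomers.

What would one expect from the structures alone? The forecaster reasoned that the hydrogens on C1 would put up only weak opposition to path 1. The forecaster pictured the carbonyl groups of path 1 near N5 and its phenyl ring. It reasoned that those contacts would be attractive. The forecaster argued that path 2 would give up those contacts. The forecaster expected that path 1 would have the lower barrier.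

Now the barriers. Here the level is ωB97M-V/def2-TZVP//B3LYP-D3(BJ)/def2-SVP in the gas phase, energies are told in electronic energy and a barrier is measured from the separated molecules, save where something else is named. The blind forecast that path 1 would have the lower barrier does not hold: the barrier in electronic energy above the separated molecules at ωB97M-V/def2-TZVP//B3LYP-D3(BJ)/def2-SVP in the gas phase on path 2, 2.5 kcal/mol, and that on path 1, 1.9 kcal/mol, are about the same.

I set the two side by side. In the calculation, the barrier in electronic energy above the separated molecules at ωB97M-V/def2-TZVP//B3LYP-D3(BJ)/def2-SVP in the gas phase of path 1 and that of path 2 lie 0.6 kcal/mol apart, which counts as about the same. At this fork, path 1 and path 2 lie too close to name a winner.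

What do the two transition states look like? Charges are IAO charges and bond orders are Wiberg bond orders in the IAO basis, at B3LYP-D3(BJ)/def2-SVP. The transition state is early in both paths. Going through the reacting atoms one by one, the two paths are about the same in the share of its change in bond order that C1-C4 has made, the share of its change in bond order that O9-C6 has made, the charge on C1, the charge on O9, the charge on C4 and the charge on C6, all at the transition state.

Next I go to the far end of each path, the products. The reaction energy in electronic energy between the separate, relaxed molecules of the two sides at ωB97M-V/def2-TZVP//B3LYP-D3(BJ)/def2-SVP in the gas phase on path 2, -36.6 kcal/mol, and that on path 1, -37.2 kcal/mol, are about the same. The small gap between these enantiomers can only come from the conformers computed.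

One question remains: how far does the gap hang on the level of theory? The barrier in electronic energy above the separated molecules at B3LYP-D3(BJ)/def2-SVP in the gas phase on path 1, -5.2 kcal/mol, is lower than that on path 2, -3.4 kcal/mol.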